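Two ketenes meet in `O=[C:6]=[CH:1]Br.CC(C)[C:3](C)=[C:4]=O>>CC(C)[C@:3]1(C)[C:6](=O)[C@@H:1](Br)[C:4]1=O`: C1 carries a bromine atom and a hydrogen and is double-bonded to the carbonyl carbon C6, while C3 carries a methyl and an isopropyl group and is double-bonded to the carbonyl carbon C4. The step drawn here, read from left to right, is a [2+2] cycloaddition of two ketenes to a cyclobutane-1,3-dione. The new bonds are C1-C4 and C6-C3, while C1-C6 and C3-C4 each drop to a single bond. The forecaster reasoned that the methyl and isopropyl groups would push electron density toward C3 and make it the better nucleophilic terminus. The forecaster reasoned that the bromine on C1 would pull density away and make C6 the more electrophilic carbonyl carbon. A contact of C3 with C6 should then be a matched pairing of nucleophile and electrophile, which should ease the climb. The forecaster judged that the quaternary centre forming at C3 and the crosswise approach of the two ketenes would add to the barrier. The forecaster reasoned that turning two cumulated double bonds into two sigma bonds would release energy. It expected the four-membered ring, the quaternary centre between two carbonyls and the lost conjugation of the alkyl ketene to temper that release.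

Unless something else is named, an energy here is an electronic energy at ωB97M-V/def2-TZVP on geometries from B3LYP-D3(BJ)/def2-SVP in the gas phase, and a barrier is counted from the separated molecules. The climb to the saddle point is a barrier in electronic energy above the separated molecules at ωB97M-V/def2-TZVP//B3LYP-D3(BJ)/def2-SVP in the gas phase that comes to 23.9 kcal/mol. As for the height of the barrier, the blind forecast of 26.0 kcal/mol for the barrier in electronic energy above the separated molecules at ωB97M-V/def2-TZVP//B3LYP-D3(BJ)/def2-SVP in the gas phase came out 2.1 kcal/mol too high. At the product end of the step stands a -33.5 kcal/mol reaction energy in electronic energy between the separate, relaxed molecules of the two sides at ωB97M-V/def2-TZVP//B3LYP-D3(BJ)/def2-SVP in the gas phase. The blind forecast of -20.0 kcal/mol for the reaction energy in electronic energy between the separate, relaxed molecules of the two sides at ωB97M-V/def2-TZVP//B3LYP-D3(BJ)/def2-SVP in the gas phase came out 13.5 kcal/mol too high.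

The bare electronic energy is only the first kind of energy in the sequence. Next comes a barrier in electronic energy with zero-point energy above the separated molecules at ωB97M-V/def2-TZVP//B3LYP-D3(BJ)/def2-SVP in the gas phase that comes to 24.6 kcal/mol. The enthalpy of activation is the enthalpy difference between the saddle point and the starting molecules, with zero-point and thermal energies included. Here the calculation arrives at a barrier in enthalpy above the separated molecules at ωB97M-V/def2-TZVP//B3LYP-D3(BJ)/def2-SVP in the gas phase that comes to 24.1 kcal/mol. Going from electronic energy to enthalpy at B3LYP-D3(BJ)/def2-SVP in the gas phase moves the barrier, counted from the separated molecules, by 0.3 kcal/mol, which counts as about the same. The step to free energy brings a barrier in free energy (harmonic, 1 atm) above the separated molecules at ωB97M-V/def2-TZVP//B3LYP-D3(BJ)/def2-SVP in the gas phase that comes to 37.3 kcal/mol. Going from electronic energy to free energy (harmonic, 1 atm) at B3LYP-D3(BJ)/def2-SVP in the gas phase raises the barrier, counted from the separated molecules, by 13.4 kcal/mol. Treating the low modes after Grimme gives a barrier in free energy (low modes after Grimme, 1 atm) above the separated molecules at ωB97M-V/def2-TZVP//B3LYP-D3(BJ)/def2-SVP in the gas phase that comes to 38.0 kcal/mol. A change of standard state leads, in the harmonic treatment, to a barrier in free energy (harmonic, 1 M) above the separated molecules at ωB97M-V/def2-TZVP//B3LYP-D3(BJ)/def2-SVP in the gas phase that comes to 35.4 kcal/mol. With the low modes after Grimme, the corresponding value is a barrier in free energy (low modes after Grimme, 1 M) above the separated molecules at ωB97M-V/def2-TZVP//B3LYP-D3(BJ)/def2-SVP in the gas phase that comes to 36.1 kcal/mol.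

The starting point of the count is a separate choice. Counted from the complex, the saddle point stands at a barrier in electronic energy above the complex of the two partners at ωB97M-V/def2-TZVP//B3LYP-D3(BJ)/def2-SVP in the gas phase that comes to 27.6 kcal/mol. The free-energy counterpart is a barrier in free energy (harmonic, 1 atm) above the complex of the two partners at ωB97M-V/def2-TZVP//B3LYP-D3(BJ)/def2-SVP in the gas phase that comes to 30.9 kcal/mol. Counted from the complex of the two partners the barrier in electronic energy at B3LYP-D3(BJ)/def2-SVP in the gas phase is 5.8 kcal/mol higher than counted from the separated molecules. The depth of the complex is no sharp number here: in a double-zeta basis close partners borrow each other's basis functions, and that lowers both the complex and the transition state by a few kcal/mol against the separated molecules.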